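Bonds to make in `CCOC(=O)[C:1]#[N+:8][S-:3].CC[C:2]#[C:4]C(=O)OC>>CCOC(=O)[c:1]1[n:8][s:3][c:2](CC)[c:4]1C(=O)OC`: C1-C4 and S3-C2. Bonds that survive but stop being triple: C1-N8 and C4-C2.

The step drawn here, read from left to right, is a 1,3-dipolar cycloaddition of a nitrile sulfide to an alkyne.

Now the partners, atom by atom, so I can redraw this from memory. The nitrile sulfide is a chain of three reacting atoms: C1, N8, S3. C1 is triply bonded to N8, and N8 is singly bonded to S3. The formal charges sit on the two heteroatoms, plus on N8 and minus on S3. S3 is terminal and carries nothing else. N8 has just its two chain neighbours and no substituent. C1 carries the ethyl ester group, attached through the carbonyl carbon.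

The alkyne is internal, with no hydrogen on either triple-bond carbon. C2 carries the ethyl group, attached through its methylene carbon. C4 carries the methyl ester group, again attached through the carbonyl carbon. Easy slip to avoid: the two ester groups differ, ethyl on the nitrile sulfide side and methyl on the alkyne side, and there is also a plain ethyl substituent, on C2.

Now the connections. C1-C4 joins the two carbons that carry ester groups, and those groups end up on neighbouring atoms. S3-C2 joins the terminal sulfur to the carbon with the ethyl group. Walking round the product: C1, N8, S3, C2, C4, and back to C1.

The product `CCOC(=O)c1nsc(CC)c1C(=O)OC` contains a five-membered ring of three carbons, one nitrogen and one sulfur, with nitrogen and sulfur adjacent. Its formal charges are gone. Every atom of both partners is still there, and no bond breaks outright.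

In a Kekulé drawing of the ring, C1-N8 is a double bond and C4-C2 is a double bond, while C1-C4 and S3-C2 are single bonds. The nitrogen-sulfur bond is single on both sides of the arrow. All three ring carbons keep their substituents, and the ring nitrogen and sulfur carry none.

At B3LYP-D3(BJ)/def2-SVP in the gas phase: electronic energies, counted from the complex of the two partners; a bond's progress is the share made of its change in Wiberg bond order between the path's two ends. The barrier comes to 13.8 kcal/mol, the reaction energy to -74.6 kcal/mol. At the saddle point C1-C4 measures 2.30 Å (bond order 0.22) and S3-C2 measures 2.73 Å (bond order 0.23). There the two forming bonds have come 18% of their way on the mean; in its class, 205 steps computed alike, the median is 18% and eight of ten lie between 16% and 20%: this step lies inside that span. Halved at the median of their reaction energies, -75.4 kcal/mol, these steps show a median of 17% at the saddle points of the more downhill half and of 19% in the other half: in this class the bonds have come less far at the saddle points of the more downhill steps; this step is of the less downhill half. Its class beside two others computed alike, in the order of their median reaction energies; each gives that median and the median of how far the bonds have come at the saddle points: this step's own class, 205 steps: -75.4 kcal/mol, 18%; 165 steps of the kind a hetero-Diels-Alder reaction of a heterodiene with an alkene: -29.0 kcal/mol, 35%; 34 steps of the kind a Nazarov cyclisation: -2.8 kcal/mol, 45%. A next step of this step's class has 2 points to allow for around the class's median: eight of ten or more of its steps keep within that; less far the more downhill that next step is. B3LYP-D3(BJ)/def2-SVP puts this step's reaction energy too high: on the same geometries ωB97M-V/def2-TZVP gives -86.1 kcal/mol. At ωB97M-V/def2-TZVP the median reaction energy for this step's class would be about -83 kcal/mol in place of -75.4 kcal/mol.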